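The forecaster's first look goes to the step as drawn: `CCC[C@H:8]([CH2:9]C)[N+:1](C)(C)[O-:7]>>CCC/[CH:8]=[CH:9]\C.C[N:1](C)[OH:7]`. As drawn, from left to right, this step is a Cope elimination. What can the drawing itself settle? N1 carries a formal positive charge and O7 a formal negative one, and the two atoms are bonded to each other. N1 also bears two methyl groups and C8. C8 bears a propyl chain and is bonded to C9, which bears a methyl group and H9. O7 and H9 are therefore linked through N1, C8 and C9. On the product side the former H9 sits on O7, N1 keeps its two methyl groups, and C8 and C9 are joined by a double bond. So H9-O7 forms, H9-C9 and C8-N1 break, and C9-C8 gains double-bond character.

The drawing gives no height and no distance, so those had to be reasoned out. The forecaster judged O7 to be a rather basic anionic centre. It reasoned that the positive charge on N1 would weaken C8-N1. The forecaster concluded that the step would be concerted and fairly synchronous. It argued that the alkyl groups on C8 and C9 would stabilise the developing double-bond character. The forecaster inferred that these groups would lower the barrier against an unsubstituted case. At the transition state C8-N1 should be considerably stretched, since the forecaster saw it as the major bond being broken. H9-C9 should be stretched as well. The forecaster pictured each changing bond as partly done and the alkene as unfinished. From this it concluded that the transition state would be central.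

Each of these claims needs its own test, and the bond to nitrogen comes up for checking straight away. The optimised structure at the start of the path has a C8-N1 distance of 1.56 Å at the reactant end of the path. The saddle point of the calculation then shows a C8-N1 distance of 2.14 Å at the transition state. The forecast of 2.10 Å for C8-N1 came out 0.04 Å too short, which counts as a hit.

What about the carbon that gives up the hydrogen? Here the calculated structures have an H9-C9 distance of 1.10 Å at the reactant end of the path, and then an H9-C9 distance of 1.31 Å at the transition state. For the carbon-hydrogen distance, the forecast of 1.35 Å for H9-C9 came out 0.04 Å too long, which counts as a hit. The oxygen end of the transfer still has to be looked at. In the calculation the hydrogen stands at an H9-O7 distance of 1.30 Å, and the path closes on an H9-O7 distance of 0.97 Å at the product end of the path.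

A length says where two atoms stand. How much of each bond exists at that point? A scale is needed for that question. Bond orders are Wiberg bond orders in the IAO basis and charges are IAO charges, at B3LYP-D3(BJ)/def2-SVP. The calculated transition state has H9-C9 with a bond order of 0.49 at the transition state, beside H9-O7 with a bond order of 0.39. The bond order of C8-N1 at the transition state, 0.37, is smaller than that of H9-C9, 0.49. The alkene carbons come with C9-C8 with a bond order of 1.33 at the transition state.

Those are bare values, and a sceptic wants each one measured against its own starting point and goal. H9-C9 has covered 48% of the way to its product bond order at the transition state, and H9-O7 has covered 46% of the way to its product bond order. At the transition state, H9-C9 and H9-O7 are about equally far along. Along the path H9-C9 and H9-O7 change together. For the bond to nitrogen, C8-N1 has covered 57% of the way to its product bond order at the transition state. The three forming and breaking bonds have made 50% of their change in bond order on average. The path runs in one stage. As to the look of the transition state, the blind forecast that the transition state would be central holds: the transition state is central.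

Where does the charge sit on the way there? A value at one point tells nothing alone, so each atom needs a pair. The oxygen comes with O7 with a charge of -0.71 e at the reactant end of the path and O7 with a charge of -0.50 e at the transition state. The nitrogen has N1 with a charge of 0.28 e at the reactant end of the path and N1 with a charge of 0.10 e at the transition state. The transferred atom has H9 with a charge of 0.17 e at the reactant end of the path and H9 with a charge of 0.24 e at the transition state.

That leaves the energy, and an energy means nothing until its terms are fixed. Energies are given in electronic energy at ωB97M-V/def2-TZVP//B3LYP-D3(BJ)/def2-SVP in the gas phase and a barrier is counted from the minimum at the reactant end of the path, unless something else is named. How do the two ends of the path compare? The calculation gives a reaction energy of -2.4 kcal/mol in electronic energy between the minima at the two ends of the path at ωB97M-V/def2-TZVP//B3LYP-D3(BJ)/def2-SVP in the gas phase. And how high is the pass between them? The step has to clear a barrier that comes to 25.6 kcal/mol in electronic energy above the minimum at the reactant end of the path at ωB97M-V/def2-TZVP//B3LYP-D3(BJ)/def2-SVP in the gas phase. The blind forecast of 27.0 kcal/mol for the barrier in electronic energy above the minimum at the reactant end of the path at ωB97M-V/def2-TZVP//B3LYP-D3(BJ)/def2-SVP in the gas phase came out 1.4 kcal/mol too high, which counts as a hit.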